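Which groups sit on or next to the reacting atoms of `[CH:8]#[N+:2][O-:9].O=C(Oc1ccccc1)[CH:3]=[CH2:6]>>O=C(Oc1ccccc1)[C@H:3]1[O:9][N:2]=[CH:8][CH2:6]1`? The step drawn here, read from left to right, is a 1,3-dipolar cycloaddition of a nitrile oxide to an alkene.

In the nitrile oxide, a single hydrogen is the one group on C8, and C8 is triply bonded to N2. N2 carries a formal positive charge and is singly bonded to O9, which carries a formal negative charge. This three-atom chain bears no carbon substituent.

The alkene is phenyl acrylate. C6 is its methylene end, with two hydrogens and a double bond to C3. C3 bears one hydrogen and the ester group, whose carbonyl carbon stands directly on C3. The ester oxygen carries an unsubstituted phenyl ring.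

Which atom of one molecule bonds to which atom of the other? C8 of the nitrile oxide bonds to the methylene end, and C8-C6 forms. O9 bonds to the carbon that bears the ester group, and O9-C3 forms. Two bonds form in this step, one between two carbons and one between oxygen and carbon.

What becomes of the multiple bonds? C8-N2 drops from a triple to a double bond, and C6-C3 drops to a single bond. N2-O9 is drawn as a single bond on both sides of the arrow.

What shape do the reacting atoms take on the way? At the saddle point, C8, N2, O9, C3 and C6 form a ring of five atoms, and the ester carbonyl group is s-cis to the reacting C6-C3 double bond.

What is new in the product? It holds a five-membered ring of three carbons, one nitrogen and one oxygen, and no formal charge remains. C3 now bears both O9 and the ester group and is a stereocentre as drawn.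

Barriers from the separated molecules, in electronic energy, in the gas phase, on geometries optimised at B3LYP-D3(BJ)/def2-SVP. Between M06-2X/def2-TZVP and ωB97M-V/def2-TZVP this step's barrier moves by -2.2 kcal/mol: from 12.8 kcal/mol to 10.6 kcal/mol. That move has a median of -3.1 kcal/mol in its class (1,453 steps computed alike) and runs from -3.7 kcal/mol to -2.2 kcal/mol in eight of ten: this step lies at the upper edge of that span. For a next step of this class computed alike: add the class's median to the barrier at M06-2X/def2-TZVP and allow for 0.9 kcal/mol: so near the sum came to the barrier at ωB97M-V/def2-TZVP in eight of ten or more of these steps. For this step the sum is 9.7 kcal/mol and the barrier at ωB97M-V/def2-TZVP 10.6 kcal/mol: 0.9 kcal/mol apart, within the allowance.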